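`[H]/N=[C:8](/N)[C:6](=O)C[CH:9]=[CH2:5]`

Two groups flank the ketone carbon C6 in the step `[H]/N=[C:8](/N)[C:6](=O)C[CH:9]=[CH2:5]>>[H]/N=[C:8](/N)[CH2:5][CH:9]1C[C:6]1=O`: on one side stands the amidine carbon C8, which bears an imino group and an amino group, and on the other an unlabelled methylene carbon that links C6 to the alkene, where C9 carries one hydrogen and is double-bonded to the terminal methylene carbon C5. Its class: steps of two public data sets, computed anew, in which bonds between the same elements form, break and change their order in the same pattern. The reactant is an open chain of five carbons, with the amidine unit at one end and the terminal alkene at the other. Neither structure holds a formal charge. The hydrogens stay where they are drawn: C5 has two, C9 has one, and C6 and C8 have none. The unlabelled methylene carbon takes part in none of the bonds that change, and the oxygen stays on C6. C6-C8 breaks, so the amidine carbon parts from the ketone carbon. C6-C9 forms, joining the ketone carbon to the inner alkene carbon. C8-C5 forms, joining the amidine carbon to the terminal alkene carbon. C9-C5 drops to a single bond. At the saddle point the reacting atoms C5, C6, C8 and C9 form a ring of four atoms. New in the product is a three-membered ring of C6, C9 and the unlabelled methylene carbon, a cyclopropanone, and C5 is now a methylene link between that ring and the amidine carbon C8. Electronic energies in the gas phase, barriers from the minimum at the reactant end of the path; both levels on geometries from B3LYP-D3(BJ)/def2-SVP. This step's barrier reads 87.9 kcal/mol at M06-2X/def2-TZVP and 90.2 kcal/mol at ωB97M-V/def2-TZVP, a move by +2.3 kcal/mol. Of its class 256 steps are computed alike: for them that move has a median of +0.8 kcal/mol, and eight of ten lie between -0.4 kcal/mol and +2.1 kcal/mol: this step lies over the upper end of that span. Add the class's median to a barrier at M06-2X/def2-TZVP: in eight of ten or more of these steps the sum lay within 1.3 kcal/mol of the barrier at ωB97M-V/def2-TZVP; on a next step of the class allow for as much. This step's own sum, 88.7 kcal/mol, misses its barrier at ωB97M-V/def2-TZVP by 1.5 kcal/mol: more than the allowance; with nothing added the two barriers lie 2.3 kcal/mol apart; this step is itself among the 256 steps counted.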